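`C[C:1](C)=[CH2:4].C[C:2]1([OH:8])O[O:9]1`

Two bonds have to form, C4-H8 and C1-O9, and two have to break, O8-H8 and C2-O9. Along with them, C2-O8 rises to a double bond and C1-C4 drops to a single bond. H8 travels from O8 to C4, while O9 leaves C2 for C1. At the transition state the reacting atoms make a ring of six atoms: C1, C4, H8, O8, C2 and O9.

Both reactions start from `[CH2:4]=[C:1](C)C`. Its partner is a three-membered ring of C2 and two oxygen atoms, with O8 attached to C2 outside the ring. In the methyl member this partner is `C[C:2]1([OH:8])O[O:9]1`, and in the hydroxy member it is `O[C:2]1([OH:8])O[O:9]1`. The one change is the remaining group on C2, and it stands directly on an atom that loses a bond in this step.

How high is the barrier with each group? Unless something else is named, an energy here is an electronic energy at ωB97M-V/def2-TZVP on geometries from B3LYP-D3(BJ)/def2-SVP in the gas phase, and a barrier is counted from the complex of the two partners. In the calculation, going from the methyl member to the hydroxy member lowers the barrier in electronic energy above the complex of the two partners at ωB97M-V/def2-TZVP//B3LYP-D3(BJ)/def2-SVP in the gas phase by 5.0 kcal/mol, from 39.0 kcal/mol to 34.0 kcal/mol.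

What do the forming and breaking bonds look like at each transition state? Charges are IAO charges and bond orders are Wiberg bond orders in the IAO basis, at B3LYP-D3(BJ)/def2-SVP. The group stands on C2, and C2-O9 is the bond that breaks at that atom. How does C2-O9 stand against the two bonds that involve H8? At the transition state of the methyl member, C2-O9 is less advanced than O8-H8, and at the transition state of the methyl member, C4-H8 is further along than C2-O9. At the transition state of the hydroxy member, O8-H8 is further along than C2-O9, and C4-H8 is further along than C2-O9 at the transition state of the hydroxy member.

And what of C1-O9, the new bond at the other end of the ring, two atoms away from the group? C4-H8 is further along than C1-O9 at the transition state of the methyl member, and O8-H8 is further along than C1-O9 at the transition state of the methyl member. At the transition state of the hydroxy member, C4-H8 is further along than C1-O9, and O8-H8 is further along than C1-O9 at the transition state of the hydroxy member.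

How do the two members compare overall? The two members are about the same in the mean share of their change in bond order that the four forming and breaking bonds have made, the charge on H8, the charge on O9, the charge on C1, the charge on C4 and the synchronicity, all at the transition state. As for the position of the saddle point on the path, the transition state is central in both members.

What, then, of the atoms next to the group? C2 carries it directly. The charge on C2 at the transition state of the methyl member, 0.58 e, is more negative than that at the transition state of the hydroxy member, 0.72 e. O8 is bonded to C2 and gives up H8. The charge on O8 at the transition state of the methyl member, -0.52 e, is more positive than that at the transition state of the hydroxy member, -0.55 e.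

Where does each step end? The methyl member arrives at `CC(=O)OOC(C)(C)C` and the hydroxy member at `CC(C)(C)OOC(=O)O`. The reaction energy in electronic energy between the minima at the two ends of the path at ωB97M-V/def2-TZVP//B3LYP-D3(BJ)/def2-SVP in the gas phase for the hydroxy member, -35.3 kcal/mol, is lower than that for the methyl member, -29.4 kcal/mol.

How far does the effect on the barrier hang on the method? The calculation also gives a 33.9 kcal/mol barrier in electronic energy above the complex of the two partners at B3LYP-D3(BJ)/def2-SVP in the gas phase for the methyl member. Beside it stands a 29.2 kcal/mol barrier in electronic energy above the complex of the two partners at B3LYP-D3(BJ)/def2-SVP in the gas phase for the hydroxy member.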